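`Cl[C:5]([CH:4]=[CH2:2])=[CH2:8].C1CC1[CH:6]=[O:3]`

Two bonds have to be made: C2-C6 forms and C8-O3 forms. No bond breaks outright. In the diene `Cl[C:5]([CH:4]=[CH2:2])=[CH2:8]` the bond C2-C4 drops to a single bond and C5-C8 drops to a single bond, while C4-C5 rises to a double bond. In the aldehyde `C1CC1[CH:6]=[O:3]` the bond C6-O3 drops to a single bond. The product `Cl[C:5]1=[CH:4][CH2:2][C@@H:6](C2CC2)[O:3][CH2:8]1` is a ring of six atoms with one oxygen in it; chlorine stays on C5 and the cyclopropyl group stays on C6.

What does the saddle point look like? The reacting atoms C2, C4, C5, C8, O3 and C6 form a ring of six atoms there, and the arrangement is exo.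

How high is the barrier of this step? That question has to be made sharper, since an energy needs a level, a medium, a kind and a zero. As a convention, what follows is electronic energy at ωB97M-V/def2-TZVP on geometries from B3LYP-D3(BJ)/def2-SVP in the gas phase wherever nothing else is named, with each barrier counted from the separated molecules. For this saddle point the calculation gives a barrier in electronic energy above the separated molecules at ωB97M-V/def2-TZVP//B3LYP-D3(BJ)/def2-SVP in the gas phase that comes to 31.3 kcal/mol.

From where else can the count begin? The two partners can meet in a complex ahead of the saddle point, and that complex is a starting point of its own. Counted from it, the same saddle point has a barrier in electronic energy above the complex of the two partners at ωB97M-V/def2-TZVP//B3LYP-D3(BJ)/def2-SVP in the gas phase that comes to 33.1 kcal/mol.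

How far apart do the two zeros lie at the level of the geometry itself? There, counted from the complex of the two partners the barrier in electronic energy at B3LYP-D3(BJ)/def2-SVP in the gas phase is 2.6 kcal/mol higher than counted from the separated molecules. Keep basis-set superposition in mind: with a double-zeta basis, partners that sit close use each other's basis functions, so the complex and the saddle point both come out a few kcal/mol too low relative to the separated molecules.

What do other levels give on the same geometries? Side by side, the barrier in electronic energy above the separated molecules in the gas phase, always with the saddle point and the minima on both sides as optimised at B3LYP-D3(BJ)/def2-SVP, comes to 26.8 kcal/mol at B3LYP-D3(BJ)/def2-SVP, 32.1 kcal/mol at B3LYP/6-31G(d), 26.2 kcal/mol at PBE0-D3(BJ)/def2-TZVP, 32.0 kcal/mol at ωB97X-D/def2-TZVP and 31.3 kcal/mol at ωB97M-V/def2-TZVP.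

How does each of them stand against the geometry's own level? Taking the functional of the geometry without its dispersion correction and with another basis set, set against B3LYP-D3(BJ)/def2-SVP, B3LYP/6-31G(d)//B3LYP-D3(BJ)/def2-SVP raises the barrier, counted from the separated molecules, by 5.4 kcal/mol, both in electronic energy in the gas phase. With a second functional, set against B3LYP-D3(BJ)/def2-SVP, PBE0-D3(BJ)/def2-TZVP//B3LYP-D3(BJ)/def2-SVP moves the barrier, counted from the separated molecules, by 0.6 kcal/mol, which counts as about the same, both in electronic energy in the gas phase. With a third, set against B3LYP-D3(BJ)/def2-SVP, ωB97X-D/def2-TZVP//B3LYP-D3(BJ)/def2-SVP raises the barrier, counted from the separated molecules, by 5.3 kcal/mol, both in electronic energy in the gas phase.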